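The 4-chlorophenyl member is `CO[C@@H:3]1[C:8](=O)[CH:9]=[C:4]1c1ccc(Cl)cc1>>CO/[CH:3]=[C:4](/c1ccc(Cl)cc1)[CH:9]=[C:8]=O`, and the tert-butoxy member is `CO[C@H:3]1[C:8](=O)[CH:9]=[C:4]1OC(C)(C)C>>CO/[CH:3]=[C:4](/OC(C)(C)C)[CH:9]=[C:8]=O`.

Taken from left to right as drawn, the one reaction is an electrocyclic ring opening of a cyclobutenone to a vinylketene and so is the other.

A single group separates the two structures: C4 carries a 4-chlorophenyl group in the 4-chlorophenyl member, bonded through a ring carbon, and a tert-butoxy group in the tert-butoxy member, bonded through oxygen. On the left-hand side of each reaction stands a four-membered ring of C3, C8, C9 and C4, with C8 as its carbonyl carbon and a double bond between C9 and C4. On the right-hand side the ring is gone, and an open chain runs from C3 through C4 and C9 to C8, whose oxygen ends it as a ketene. The C8-C3 bond breaks. The C4-C3 bond rises to a double bond, the C9-C4 bond drops to a single bond, and the C8-C9 bond rises to a double bond. The changed group sits directly on C4 on both sides. C4 is thus an atom whose bonds change, bonded to C3 and to C9 on each side, and C8 stands two bonds away from it.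

The reaction energies compared are electronic ones, from the single level B3LYP-D3(BJ)/def2-SVP; reaction energies are ranked with their signs, the more negative being the lower, and not ranked at 1.0 kcal/mol or less apart; both reaction energies are defined alike: the difference between the reactant and the product, each at its lowest located minimum, with the left-hand side subtracted; the structures of reactants and products were optimised once, in the gas phase, and both media use them.

The reaction energies in the gas phase are -3.4 kcal/mol (the 4-chlorophenyl member) and 4.1 kcal/mol (the tert-butoxy member); the 4-chlorophenyl member's reaction energy is the lower of the two, by 7.5 kcal/mol.

In a conductor-like polarizable continuum model of toluene, -2.6 kcal/mol is computed as the reaction energy of the 4-chlorophenyl member, 4.9 kcal/mol as that of the tert-butoxy member; the difference comes to 7.5 kcal/mol, and the lower value belongs to the 4-chlorophenyl member.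

The difference, the tert-butoxy member's reaction energy less the 4-chlorophenyl member's, is itself a reaction energy: that of a formal exchange, the tert-butoxy member's reaction run forwards and the 4-chlorophenyl member's run backwards.

The step from the gas phase to the conductor-like model of toluene changes the reaction energy of the 4-chlorophenyl member by +0.8 kcal/mol and that of the tert-butoxy member by +0.8 kcal/mol; the difference is +7.5 kcal/mol both times: unchanged to the tenth.

In this class, where 275 pairs of 256 reactions are counted, signs aside, the median is 1.0 kcal/mol for a reaction energy's shift and 0.3 kcal/mol for a difference's change, and 0.5 kcal/mol bounds the change in eight pairs out of ten; 198 pairs can be ranked in the gas phase, and in the conductor-like model of toluene the ranking is unchanged in 188, reversed in none and lost, as too close, in 10; this pair is part of that count.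

For one more pair from the class, take the difference as it stands in the gas phase and use that value in the conductor-like model of toluene: eight pairs out of ten stay within 0.5 kcal/mol; in 188 of the 198 ranked pairs the lower member stays the same; one reaction energy alone shifts by 1.0 kcal/mol in the median, at least double the 0.3 kcal/mol of a difference; the 0.5 kcal/mol reflects how the differences scatter, not how accurate the continuum model is.

The rule holds exactly here: the difference is the same to the tenth at both settings; in the gas phase as in the conductor-like model of toluene, the lower reaction energy belongs to the 4-chlorophenyl member.

How often such an estimate holds was counted on some computed cases of the class; for further cases it may hold less often.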